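At the reactant end of the path, every bond is as drawn on the left of this reaction: `Clc1ccccc1[C:4](c1ccccc1Cl)=[O+:9][O-:5].[OH2:7]>>Clc1ccccc1[C:4](c1ccccc1Cl)([O:9][OH:5])[OH:7]`. As drawn, from left to right, this step is an addition of the O-H bond of a single water or alcohol molecule across a carbonyl oxide, computed in the gas phase.

Read the left side first. C4 carries two benzene rings, each with a chlorine on the ring carbon next to the one attached to C4. C4 is double-bonded to O9, which bears a formal positive charge, and O9 is single-bonded to O5, which bears a formal negative charge. The other partner is a water molecule, whose oxygen O7 holds H7 and one further hydrogen.

Then the right side. C4 has four single bonds: to the two rings, to O9 and to O7. O7 keeps its other hydrogen, and the former H7 is bonded to O5, at the end of a chain that runs from C4 through O9 and O5. O5 has no hydrogen on the left and one on the right. O7 has two hydrogens on the left and one on the right. C4 has three neighbours on the left and four on the right. Two bonds form and one breaks: C4-O7 forms, O5-H7 forms, and O7-H7 breaks. C4-O9 drops to a single bond.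

For what comes next, unless something else is named, an energy here is an electronic energy at B3LYP-D3(BJ)/def2-SVP in the gas phase, and a barrier is counted from the complex of the two partners. Along the path, the bond orders are of Wiberg's kind, in the IAO basis. Where do C4, O7, H7 and O5 stand at a point near the start of the stretch? In the calculation, 5% of the way along the stretch of the path in which the bonds change the electronic energy at B3LYP-D3(BJ)/def2-SVP in the gas phase lies 3.7 kcal/mol above the complex of the two partners; C4-O7 measures 2.36 Å (bond order 0.09), O5-H7 measures 1.73 Å (0.13), O7-H7 measures 0.99 Å (0.75).

Where does the transition state lie? The transition state is reached at 41% of the stretch of the path in which the bonds change.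

How far have the bond changes come there? Judged by how far the bond changes have come at the transition state, 36% on average (under 40% early, over 60% late), the transition state is early; the per cent of the stretch says where it lies on the way, which is another measure.

How high is the barrier? The calculation gives a barrier above the complex of the two partners, in electronic energy at B3LYP-D3(BJ)/def2-SVP in the gas phase that comes to 9.3 kcal/mol. Beside it stands a barrier above the complex of the two partners, in electronic energy at ωB97M-V/def2-TZVP//B3LYP-D3(BJ)/def2-SVP in the gas phase that comes to 9.1 kcal/mol.

H7 leaves O7 and ends on O5: do O7-H7 and O5-H7 change one after the other, or together? Along the path O5-H7 and O7-H7 change together.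

By which point of the stretch has each of the three bonds reached the midpoint of its change? C4-O7 has made half of its change by 48% of the stretch of the path in which the bonds change; O5-H7 has made half of its change by 45% of that stretch; O7-H7 has made half of its change by 45% of that stretch.

Past the transition state, look again at O7 and at H7. On the computed path, 74% of the way along the stretch of the path in which the bonds change the electronic energy at B3LYP-D3(BJ)/def2-SVP in the gas phase lies 8.5 kcal/mol below the complex of the two partners; C4-O7 measures 1.70 Å (bond order 0.76), O5-H7 measures 1.00 Å (0.72), O7-H7 measures 1.61 Å (0.15). The path goes on beyond the point at 74% of that stretch: the energy there is still 17.3 kcal/mol above the minimum at the product end of the path. The step has a reaction energy of -25.8 kcal/mol between the minima at the two ends of the path, in electronic energy at B3LYP-D3(BJ)/def2-SVP in the gas phase.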